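In `[CH2:8]=[O+:4][O-:3].C1CC1[CH:5]=[CH2:7]>>C1CC1[C@H:5]1[O:3][O:4][CH2:8][CH2:7]1`, the alkene `[CH2:7]=[CH:5]C1CC1` carries a cyclopropyl group on C5, and C7 is a bare methylene end. The dipole `[CH2:8]=[O+:4][O-:3]` brings its terminal oxygen O3 to C5 and its carbon C8 to C7. Two bonds form, C8-C7 and O3-C5, while C8-O4 and C7-C5 each drop to a single bond. The partner `[CH2:7]=[CH:5]c1ccc(C#N)cc1` keeps all of these atoms and has a 4-cyanophenyl group on C5. The one change sits directly on a reacting atom.

The forecaster reasoned that the 4-cyanophenyl group would lower the empty orbital of the alkene and strengthen its interaction with the filled orbital of the dipole. It also expected the benzylic position C5 to accommodate developing charge and radical character. The forecaster judged the cyclopropyl group a weak donor that would do nothing comparable for the main orbital interaction. A partial loss of styrene conjugation should temper the aryl advantage. The forecaster concluded that the 4-cyanophenyl member would have the lower barrier by a moderate margin.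

Unless something else is named, an energy here is an electronic energy at ωB97M-V/def2-TZVP on geometries from B3LYP-D3(BJ)/def2-SVP in the gas phase, and a barrier is counted from the separated molecules. The members are compared by their endo transition states, and the exo ones are left out. The blind forecast that the 4-cyanophenyl member would have the lower barrier holds: the barrier in electronic energy above the separated molecules at ωB97M-V/def2-TZVP//B3LYP-D3(BJ)/def2-SVP in the gas phase for the 4-cyanophenyl member, -4.0 kcal/mol, is lower than that for the cyclopropyl member, -2.8 kcal/mol. On the size of the gap, the blind forecast of 2.5 kcal/mol for the gap by which the 4-cyanophenyl member would lie below the other, both barriers taken in electronic energy above the separated molecules at ωB97M-V/def2-TZVP//B3LYP-D3(BJ)/def2-SVP in the gas phase, came out 1.3 kcal/mol too large, which counts as a hit. In the calculation, the barrier in electronic energy above the separated molecules at ωB97M-V/def2-TZVP//B3LYP-D3(BJ)/def2-SVP in the gas phase of the 4-cyanophenyl member lies 1.2 kcal/mol below that of the cyclopropyl member.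

The group stands on C5. The bond to look at next is O3-C5. Bond orders are Wiberg bond orders in the IAO basis, at B3LYP-D3(BJ)/def2-SVP. The two members are about the same in the O3-C5 distance and the share of its change in bond order that O3-C5 has made, all at the transition state.

The other new bond, C8-C7, closes at the methylene end, and C7 stands next to C5. C8-C7 at the transition state of the 4-cyanophenyl member, 2.51 Å, is longer than that bond at the transition state of the cyclopropyl member, 2.35 Å. In bond order, the share of its change in bond order that C8-C7 has made at the transition state of the cyclopropyl member, 24%, is larger than that at the transition state of the 4-cyanophenyl member, 18%. For the position of the saddle point on the path, the transition state is early in both members.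

The step ends in the ring products `C1C[C@@H](C2CC2)OO1` and `N#Cc1ccc([C@@H]2CCOO2)cc1`. The reaction energy in electronic energy between the separate, relaxed molecules of the two sides at ωB97M-V/def2-TZVP//B3LYP-D3(BJ)/def2-SVP in the gas phase for the 4-cyanophenyl member, -70.4 kcal/mol, is higher than that for the cyclopropyl member, -72.0 kcal/mol. Each member also has a barrier from the geometry calculation, and the barrier in electronic energy above the separated molecules at B3LYP-D3(BJ)/def2-SVP in the gas phase for the cyclopropyl member, -6.7 kcal/mol, and that for the 4-cyanophenyl member, -6.8 kcal/mol, are about the same.

Does the C8-C7 distance at the transition state go along with the barrier here?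

In this pair the lower barrier in electronic energy above the separated molecules at ωB97M-V/def2-TZVP//B3LYP-D3(BJ)/def2-SVP in the gas phase goes with the longer C8-C7 distance at the transition state.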